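The case begins with the drawn reactant, `CCC(=O)/[CH:6]=[CH:9]/[CH2:4][O:2][CH:1]=[CH2:3]`, read along its reacting chain. C3 is the unsubstituted methylene end of a vinyl group. Its neighbour C1 carries the ether oxygen O2. On its other side O2 is joined to the methylene carbon C4, and C4 is bonded to C9, which is double-bonded to C6. C6 stands at the other end of the chain and bears the one substituent on these six atoms, a propanoyl group, whose carbonyl carbon sits directly on C6. C3 and C6 are thus the two ends of the chain, and these are the atoms that meet.

The product, `[CH2:4]=[CH:9][C@H:6]([CH2:3][CH:1]=[O:2])C(=O)CC`, fixes what has to change. C3-C6 forms and O2-C4 breaks. C1-O2 rises to a double bond, as does C4-C9, while C3-C1 and C9-C6 each drop to a single bond. Two rival paths make and break exactly these bonds, and in each the reacting atoms form a ring of six atoms at the transition state, with the propanoyl carbonyl group s-cis to the reacting C9-C6 double bond on both paths. The fork lies in the shape of that ring alone: a chair on one path, a boat on the other.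

From these structures the forecaster reasoned that the chair would keep the forming and breaking bonds staggered. It thought that the boat would suffer a flagpole interaction between C1 and C9. It argued that the boat would force the two partial double bonds into an eclipsed alignment. The forecaster reasoned that the acyl group on C6 would be accommodated roughly equally in both shapes. It judged that nothing on C1, C3 or C4 would distort the chair or relieve the boat. The forecaster expected that the ordinary chair preference would stay undiminished. It expected that the chair path would have the lower barrier and that a definite gap would separate the two.

Barriers are counted from the reactant at its lowest located minimum; unless something else is named they are given in electronic energy, in the gas phase, at ωB97M-V/def2-TZVP//B3LYP-D3(BJ)/def2-SVP. The blind forecast that the chair path would have the lower barrier holds: the barrier in electronic energy above the reactant at its lowest located minimum at ωB97M-V/def2-TZVP//B3LYP-D3(BJ)/def2-SVP in the gas phase on the chair path, 34.7 kcal/mol, is lower than that on the boat path, 39.4 kcal/mol. On the size of the separation, the blind forecast of 5.0 kcal/mol for the gap by which the chair path would lie below the other, both barriers taken in electronic energy above the reactant at its lowest located minimum at ωB97M-V/def2-TZVP//B3LYP-D3(BJ)/def2-SVP in the gas phase, came out 0.3 kcal/mol too large, which counts as a hit.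

The chair path is favoured over the boat path, of the paths computed. Put as a single figure, the barrier in electronic energy above the reactant at its lowest located minimum at ωB97M-V/def2-TZVP//B3LYP-D3(BJ)/def2-SVP in the gas phase of the boat path lies 4.7 kcal/mol above that of the chair path. Both paths share their end points, and the reaction energy in electronic energy between the separate, relaxed molecules of the two sides at ωB97M-V/def2-TZVP//B3LYP-D3(BJ)/def2-SVP in the gas phase on the chair path, -16.9 kcal/mol, and that on the boat path, -16.9 kcal/mol, are about the same. A second pair of barriers comes from the method that supplied the geometries: the barrier in electronic energy above the reactant at its lowest located minimum at B3LYP-D3(BJ)/def2-SVP in the gas phase on the chair path, 29.2 kcal/mol, is lower than that on the boat path, 32.7 kcal/mol.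

Now the transition states themselves. Bond orders are Wiberg bond orders in the IAO basis, at B3LYP-D3(BJ)/def2-SVP. The transition state is central in both paths. At the bond being made, C3-C6 at the chair transition state, 2.37 Å, is shorter than that bond at the boat transition state, 2.46 Å. Then, O2-C4 at the boat transition state, 2.01 Å, is longer than that bond at the chair transition state, 1.96 Å. Within each structure the two bonds can also be set against each other: at the chair transition state, O2-C4 is further along than C3-C6, and at the boat transition state, C3-C6 is less advanced than O2-C4. Across the pair, the two paths are about the same in the share of its change in bond order that C3-C6 has made and the share of its change in bond order that O2-C4 has made, all at the transition state.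

Does the distance at the forming bond go along with the barrier?

In this pair the lower barrier in electronic energy above the reactant at its lowest located minimum at ωB97M-V/def2-TZVP//B3LYP-D3(BJ)/def2-SVP in the gas phase goes with the shorter C3-C6 distance at the transition state.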